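In the reaction `N#CC[N:2]=[N+:3]=[N-:5].C1CC1[CH:6]=[CH2:9]>>N#CC[N:2]1[N:3]=[N:5][CH2:9][C@H:6]1C1CC1`, each partner carries one substituent on a reacting atom. N2, the nitrogen at the substituted end of the azide, bears a cyanomethyl group, with a methylene carbon between N2 and the cyano group. C6, the internal carbon of the alkene, bears a cyclopropyl group and one hydrogen. C9, at the other end of the double bond, is a methylene end with two hydrogens and no substituent. The azide is drawn as a chain of three nitrogens, with N2 double-bonded to N3 and N3 double-bonded to N5. N3 bears the formal positive charge, N5 bears the formal negative charge, and N2 has no formal charge. The two ends of this chain, N2 and N5, face a partner that offers two ends of its own, C6 and C9.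

Comparing the two sides of the arrow gives the pairing: N2-C6 forms and N5-C9 forms in the same step. The substituted nitrogen is thus joined to the substituted carbon, and the unsubstituted end of the azide to the methylene end. At the transition state the reacting atoms form a ring of five atoms. The product `N#CC[N:2]1[N:3]=[N:5][CH2:9][C@H:6]1C1CC1` contains a five-membered ring that runs N2, N3, N5, C9, C6 and back to N2, with three nitrogens in a row. Its two substituents stand on neighbouring ring atoms, N2 and C6. N3-N5 is drawn double on both sides of the arrow, and the drawn product carries no formal charge on any atom. C6 is a stereocentre in the product, drawn with one configuration and bearing N2, C9, the cyclopropyl group and hydrogen. The cyclopropyl ring and the cyano group are drawn unchanged, and none of their bonds stands among those that change.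

Each number in a solvent rests on single points at the gas-phase geometries, in electronic energy at B3LYP-D3(BJ)/def2-SVP, and is set against the gas phase; the barrier is counted from the complex of the two partners; up to 0.5 kcal/mol counts as about the same. The calculation finds a barrier of 16.9 kcal/mol in the gas phase. With the conductor-like model, acetonitrile raises the barrier by 0.3 kcal/mol; toluene raises it by 0.1 kcal/mol: both count as about the same as in the gas phase. With SMD, acetonitrile lowers the barrier by 0.2 kcal/mol; toluene lowers it by 0.5 kcal/mol: both count as about the same as in the gas phase. For toluene SMD leaves the barrier 0.6 kcal/mol below the conductor-like model's, the larger of the two gaps between the models. The charges are IAO charges. The labelled atoms are the azide nitrogens N2, N3 and N5 and the alkene carbons C6 and C9; at them N2-C6 and N5-C9 form, N2-N3 drops to a single bond and C6-C9 drops to a single bond. Signs aside, the labelled atoms bear 0.28 e less charge at the transition state than at the reactant end of the path. Of every 100 steps computed alike whose labelled atoms bear over 0.10 e less charge, signs aside, at the transition state, acetonitrile in the conductor-like model lowers the barrier in 31, leaves it about the same in 36 and raises it in 33: this step is one of the 36 with about the same barrier; in SMD acetonitrile leaves this step's barrier about the same.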